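Which bonds have to be made and which broken in `CO/[CH:3]=[CH:5]/COC/[CH:2]=[C:9](\C(F)(F)F)[CH:7]=[CH2:6]>>CO[C@@H:3]1[CH2:6][CH:7]=[C:9](C(F)(F)F)[C@H:2]2COC[C@H:5]21`? As drawn, from left to right, this step is an intramolecular Diels-Alder reaction. You have two bonds to make, C6-C3 and C2-C5, and you cut no atom away from its partner. What becomes of the double bonds? C3-C5 drops to a single bond, C9-C2 drops to a single bond, and C6-C7 drops to a single bond, while C7-C9 rises to a double bond. Now read the left side. You are looking at an open chain with no ring in it, an ether whose oxygen carries two methylene groups. One of these methylene groups is attached to C5, and C5 is doubly bonded to C3. The other is attached to C2, and C2 is doubly bonded to C9, which is attached to C7, and C7 is doubly bonded to C6. Where is the diene? It is the four-carbon run C2, C9, C7, C6, and the alkene it meets is the pair C3 and C5 on the other arm. And the right side? You find a bicyclic ether: a six-membered carbocycle of C3, C6, C7, C9, C2 and C5, fused to a five-membered ring of C2, C5, the two methylene groups and the ether oxygen. C2-C5, a new bond, is shared by the two rings. What sits at the reacting atoms? You see a methoxy group and one hydrogen on C3, two hydrogens on C6 as a methylene end, and one hydrogen on each of C2 and C5, with the trifluoromethyl group on C9, next to C2. Reaction energies are differences between the reactant and the product, each at its lowest located minimum; the energies are electronic, in the gas phase; only the level of the energy changes: the geometries are those of B3LYP-D3(BJ)/def2-SVP. For this step the calculation gives a reaction energy of -39.6 kcal/mol at B3LYP-D3(BJ)/def2-SVP and of -43.8 kcal/mol at ωB97M-V/def2-TZVP: the reaction energy shifts by -4.2 kcal/mol. Within the class, over 360 counted steps, the shift has a median of -3.7 kcal/mol, eight of ten from -4.9 kcal/mol to -2.0 kcal/mol; this step is among those counted and lies inside that span. On a further step of the class, take 3.7 kcal/mol off the value at B3LYP-D3(BJ)/def2-SVP, and the result estimates its reaction energy at ωB97M-V/def2-TZVP, with a margin of 1.7 kcal/mol, that span's farthest reach from its median; such a margin covers the move from one level to the other and says nothing of the error left at the second. On this step: -39.6 kcal/mol less 3.7 kcal/mol gives -43.3 kcal/mol; at ωB97M-V/def2-TZVP the calculation gives -43.8 kcal/mol; the difference, 0.5 kcal/mol, is inside the margin.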